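`N[C:7]1=[C:9](O)C[C:4](=O)[NH:6]1>>[H]/[N:6]=[C:7](\N)[C:9]1(O)C[C:4]1=O`. The reactant as drawn is a five-membered lactam ring that carries an amino group and a hydroxyl group on the two carbons of its ring double bond. The product is a cyclopropanone bearing a hydroxyl group and an amidine group on one ring carbon. One bond forms, C4-C9, and one breaks, N6-C4.

In the order reactant end of the path, transition state, product end, the bonds that change have these Wiberg orders (IAO basis, at B3LYP-D3(BJ)/def2-SVP): C4-C9 0.02, 0.50, 0.89; N6-C4 1.15, 0.32, 0.02; N6-C7 1.04, 1.46, 1.76; C9-C7 1.64, 1.12, 0.95. N6-C4 is the amide bond of the lactam ring and C4-C9 joins the carbonyl carbon to the hydroxyl-bearing carbon; among the bonds that form or break the one furthest along at the transition state is N6-C4, which breaks, at 73% of its change in bond order; the one least far along is C4-C9, which forms, at 55%. Over the bonds that form or break (C4-C9 and N6-C4), and not over those that only change their order, the synchronicity at the transition state comes to 0.86; at 1 all of them would have gone through the same share of their change in bond order.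

Again reactant end, transition state, product end of the path: the labelled atoms' IAO charges, at B3LYP-D3(BJ)/def2-SVP, in e: C4 0.44, 0.43, 0.39; N6 -0.33, -0.55, -0.54; C7 0.16, 0.27, 0.26; C9 0.06, 0.02, 0.11. N6 is the ring nitrogen, drawn with one hydrogen on both sides of the reaction, an amide nitrogen in the reactant and the imine nitrogen of the amidine group in the product; among the labelled atoms N6 has become more negative by 0.22 e on the way to the transition state, more than any other. C7 is the carbon next to it, which bears the amino group and links N6 to C9 throughout; among the labelled atoms C7 has become more positive by 0.11 e on the way to the transition state, more than any other. Reactant end of the path, transition state, product end: in that order, the sum of the Wiberg orders of the changing bonds that end at one atom: N6 (N6-C4 and N6-C7): 2.19, 1.78, 1.78, the transition state's neither the lowest nor the highest of the three by as much as 0.10; C7 (N6-C7 and C9-C7): 2.68, 2.58, 2.71, the transition state's the lowest of the three.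

With N6, C7, C9 and C4 as a ring of four reacting atoms at the transition state, the calculation assigns to the migration of the carbonyl carbon C4 a barrier of 63.5 kcal/mol in electronic energy above the minimum at the reactant end of the path at ωB97M-V/def2-TZVP//B3LYP-D3(BJ)/def2-SVP in the gas phase.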